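The bonds to make in `F[C:5]F.c1cc([C:9]2=[CH:6]CCC2)co1>>F[C:5]1(F)[C@H:6]2CCC[C@@:9]12c1ccoc1` are C5-C6 and C5-C9. As drawn, from left to right, this step is an addition of a singlet carbene to an alkene (cyclopropanation). The left side has two molecules. One is difluorocarbene, `F[C:5]F`, in which C5 carries two fluorines and is bonded to nothing else. The other is `[CH:6]1=[C:9](c2ccoc2)CCC1`, a cyclopentene with a furan ring as its substituent. Its alkene carbons are C6 and C9. C6 bears one hydrogen and a ring methylene. C9 bears a ring methylene and the furan, joined at a furan carbon that is one carbon away from the oxygen. The right side has one molecule, `F[C:5]1(F)[C@H:6]2CCC[C@:9]21c1ccoc1`. Nothing breaks outright in the drawing: C6-C9 drops to a single bond. C5 now has four bonds, two to fluorine and one each to C6 and C9. C5, C6 and C9 make up a cyclopropane ring, and that ring shares the C6-C9 edge with the carbocycle of the former alkene. C9 now has four carbon neighbours: C5, C6, a ring methylene and the furan carbon. The product is drawn with defined stereochemistry at C6 and C9. Electronic energies in the gas phase are used throughout; the two levels differ in how the energy is computed, not in the structures: the geometries are those of B3LYP-D3(BJ)/def2-SVP; by reaction energy is meant the difference between the separate, relaxed molecules of the two sides. This step's reaction energy is -48.0 kcal/mol at B3LYP/def2-SVP and -52.2 kcal/mol at B3LYP-D3(BJ)/def2-SVP: a shift of -4.2 kcal/mol. In this class, with 153 steps counted, shifts run from -7.0 kcal/mol to -3.4 kcal/mol in eight cases of ten, with a median of -4.2 kcal/mol; this step is among those counted and lies inside that span. On a further step of the class, the reaction energy at B3LYP-D3(BJ)/def2-SVP is estimated as the one at B3LYP/def2-SVP less 4.2 kcal/mol, allowing 2.8 kcal/mol (how far that span reaches from its median); such a margin covers the move from one level to the other and says nothing of the error left at the second; 2.8 kcal/mol of margin on a median of 4.2 kcal/mol is more than half: what carries to a further step is the direction of the shift more than its size. Worked on this step, -48.0 kcal/mol less 4.2 kcal/mol makes -52.2 kcal/mol: the value at B3LYP-D3(BJ)/def2-SVP, to the tenth; taken over unchanged, the value at B3LYP/def2-SVP would lie 4.2 kcal/mol from the one at B3LYP-D3(BJ)/def2-SVP.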